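At the reactant end of the path, two partners stand side by side: the ring `Clc1ccc[nH:3][c:9]1=[O:2]` and one water molecule, `[OH2:8]`. The reaction as drawn is `Clc1ccc[nH:3][c:9]1=[O:2].[OH2:8]>>Clc1ccc[n:3][c:9]1[OH:2].[OH2:8]`. As drawn, from left to right, this step is a tautomerisation by a 1,3-proton shift over one relay molecule.

The ring has six atoms: N3, C9 and four further carbons, one of which bears the chlorine and is joined to C9. N3 carries H3, and C9 is drawn with a double bond to O2 outside the ring. N3 and C9 are neighbours, so N3 and O2 are separated by C9 alone. The water molecule offers O8 with H8 on it. On the product side stands `Clc1ccc[n:3][c:9]1[OH:2]`: the former H8 is now bonded to O2, N3 carries no hydrogen, and C9-O2 drops to a single bond. The other product, `[OH2:8]`, is again water, with the former H3 on O8. Two bonds form, H3-O8 and O2-H8, and two break, H3-N3 and O8-H8. O8 gives up H8 and takes up H3 in the same step.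

Unless something else is named, barriers are counted from the complex of the two partners and given in electronic energy, in a conductor-like polarizable continuum model of water, at B3LYP-D3(BJ)/ma-def2-SVP (with p functions on hydrogen); the geometries were optimised in that medium too. The charges are IAO charges and the bond orders are of Wiberg's kind, in the IAO basis. The distances to watch are those of H3-O8 and O2-H8, the two bonds to come, beside H3-N3 and O8-H8, the two bonds to go. 4% of the way along the stretch of the path in which the bonds change, the electronic energy at B3LYP-D3(BJ)/ma-def2-SVP (with p functions on hydrogen) in a conductor-like polarizable continuum model of water lies 1.5 kcal/mol above the complex of the two partners; H3-O8 measures 1.74 Å (bond order 0.10), O2-H8 measures 1.68 Å (0.13), H3-N3 measures 1.04 Å (0.77), O8-H8 measures 0.99 Å (0.74).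

Where on this stretch does the transition state lie? The transition state comes at 54% of the stretch of the path in which the bonds change. How far have the four bonds changed at that saddle point? The four forming and breaking bonds have made 52% of their change in bond order at the transition state, on average: by that measure (under 40% early, over 60% late) it is central; where it lies on the way, in per cent of the stretch, is another measure. How high is the climb to it? The calculation arrives at a 16.2 kcal/mol barrier in electronic energy above the complex of the two partners at B3LYP-D3(BJ)/ma-def2-SVP (with p functions on hydrogen) in a conductor-like polarizable continuum model of water. The second figure for the same climb is a 17.1 kcal/mol barrier in electronic energy above the complex of the two partners at ωB97M-V/def2-TZVP//B3LYP-D3(BJ)/ma-def2-SVP (with p functions on hydrogen) in a conductor-like polarizable continuum model of water. The path has a single stage.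

The same four labels, H3-O8, O2-H8, H3-N3 and O8-H8, now lead to the close of the stretch. 100% of the way along the stretch of the path in which the bonds change, the electronic energy at B3LYP-D3(BJ)/ma-def2-SVP (with p functions on hydrogen) in a conductor-like polarizable continuum model of water lies 6.5 kcal/mol above the complex of the two partners; H3-O8 measures 1.00 Å (bond order 0.72), O2-H8 measures 1.00 Å (0.70), H3-N3 measures 1.74 Å (0.15), O8-H8 measures 1.65 Å (0.15). Computed between the two ends, the step has a reaction energy that comes to 5.9 kcal/mol in electronic energy between the minima at the two ends of the path at B3LYP-D3(BJ)/ma-def2-SVP (with p functions on hydrogen) in a conductor-like polarizable continuum model of water.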